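In the chloroketene `O=[C:3]=[CH:1]Cl`, the terminal carbon C1 carries a chlorine atom and one hydrogen, and it is doubly bonded to the central carbon C3, which in turn is doubly bonded to an oxygen atom. In the second ketene, `CC(C)C=[C:8]=[O:2]`, the central carbon C8 is doubly bonded to O2 on one side and to a carbon on the other, and that neighbouring carbon carries the isopropyl group and one hydrogen. As drawn, from left to right, this step is a [2+2] cycloaddition of two ketenes to a 4-alkylidene beta-lactone (the diketene type). The product `CC(C)/C=[C:8]1\[O:2][C:3](=O)[C@H:1]1Cl` holds a four-membered ring with an exocyclic carbon-carbon double bond. Two bonds form, C1-C8 and C3-O2, and C1-C3 and C8-O2 each drop to a single bond. C1 keeps its chlorine and its hydrogen, and C8 keeps its link to the carbon that bears the isopropyl group. The oxygen on C3 stays outside the ring as the carbonyl oxygen of the lactone.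

The forecaster reasoned that each ketene would offer a nucleophilic terminal carbon and an electrophilic central carbon. It reasoned that C8 should be the most electrophilic site of its molecule. The forecaster expected C1-C8 to be the first contact because the orthogonal orbitals of the two cumulenes should overlap best there. The forecaster thought that the chlorine on C1 would make C1 a poorer nucleophile. It argued that this mismatch would keep the barrier from being lower. The forecaster pictured a zwitterion-like species once C1-C8 had substantially formed. It expected O2 to swing onto C3 at that stage, so that the closure of C3-O2 would trail clearly behind. The forecaster concluded that the path would run in two stages through a single saddle. It expected the transition state to sit near the middle of C1-C8 formation with C3-O2 still long, and it judged that position central.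

The calculation traces the path from the reactant end to the product end. Unless something else is named, an energy here is an electronic energy at B3LYP-D3(BJ)/def2-SVP in the gas phase, and a barrier is counted from the complex of the two partners. The bond orders are of Wiberg's kind, in the IAO basis. Two distances are worth following on it, C1-C8 and C3-O2, each with its bond order. Where do these two bonds stand on the climb? 24% into the stretch of the path in which the bonds change, the electronic energy at B3LYP-D3(BJ)/def2-SVP in the gas phase stands at 20.2 kcal/mol above the complex of the two partners; C1-C8 is 1.96 Å long (bond order 0.35), C3-O2 is 2.51 Å long (0.08).

Where does the transition state lie? The transition state lies at 31% of the stretch of the path in which the bonds change. The climb to this saddle point comes out as a 21.4 kcal/mol barrier in electronic energy above the complex of the two partners at B3LYP-D3(BJ)/def2-SVP in the gas phase. Beside it stands a 21.3 kcal/mol barrier in electronic energy above the complex of the two partners at ωB97M-V/def2-TZVP//B3LYP-D3(BJ)/def2-SVP in the gas phase. The blind forecast of 24.0 kcal/mol for the barrier in electronic energy above the complex of the two partners at B3LYP-D3(BJ)/def2-SVP in the gas phase came out 2.6 kcal/mol too high. Concerning that position, the blind forecast that the transition state would be central does not hold: judged by how far the bond changes have come, the transition state is early.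

Which of the two new bonds has come further at the saddle point? C1-C8 is further along than C3-O2 at the transition state. Do the two bonds change together or one after the other? C1-C8 is half changed at 30% of the stretch of the path in which the bonds change, and C3-O2 is half changed at 65% of that stretch. The blind forecast that C1-C8 would change before C3-O2 along the path holds: along the path C1-C8 changes before C3-O2. The forecast that the path would run in two stages does not hold: the path runs in one stage.

Past the saddle point, the same two bonds are read once more. 49% into the stretch of the path in which the bonds change, the electronic energy at B3LYP-D3(BJ)/def2-SVP in the gas phase stands at 15.9 kcal/mol above the complex of the two partners; C1-C8 is 1.59 Å long (bond order 0.82), C3-O2 is 2.19 Å long (0.30). The point at 49% of that stretch is not the path's end: its energy stands 44.5 kcal/mol above the minimum at the product end of the path. The whole step has a reaction energy in electronic energy between the minima at the two ends of the path at B3LYP-D3(BJ)/def2-SVP in the gas phase that comes to -28.6 kcal/mol.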